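The groups on the reacting atoms can be read off the reaction as drawn, `COC[C@:2]1(C)[CH:1]=[CH:5][CH2:3][S:9]1(=O)=O>>COC/[C:2](C)=[CH:1]/[CH:5]=[CH2:3].O=[S:9]=O`. The step drawn here, read from left to right, is a cheletropic loss of sulfur dioxide from a 3-sulfolene to a diene.

In the reactant, the five-membered ring runs from S9 through C2, C1, C5 and C3 and closes back on S9. S9 carries two oxygens, each drawn doubly bonded, and is joined to two ring carbons of different kinds. C2 is a quaternary carbon: besides S9 and C1, it bears a methyl group and a methoxymethyl group, and it holds no hydrogen. The ether oxygen of the methoxymethyl group stands two bonds from C2, with a methylene carbon between them. C2 is also the one stereocentre drawn in the reactant. C3 is a ring methylene carbon, with two hydrogens and with C5 and S9 as its neighbours. C1 and C5 each carry one hydrogen, and the ring's one carbon-carbon double bond joins them. C1 thus stands next to the substituted carbon, and C5 next to the methylene carbon.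

Two bonds break in this step, C2-S9 and C3-S9, and both of them are bonds to S9. C2-S9 ends at the quaternary carbon, C3-S9 at the methylene carbon. With both bonds gone, S9 departs with its two oxygens, and the ring is open. Three bonds between carbons change their order as drawn: C2-C1 rises to a double bond, C5-C3 rises to a double bond, and C1-C5 drops to a single bond. The four carbons keep their sequence, C2, C1, C5, C3, and now make up an open chain with two double bonds. At one end of that chain, C2 keeps its methyl group and its methoxymethyl group and has become a doubly bonded carbon with three neighbours, so it is a stereocentre no longer. At the other end, C3 is a terminal methylene carbon. One reactant molecule thus gives two product molecules, the diene and sulfur dioxide.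

Counted from the minimum at the reactant end of the path, the energies are electronic, at B3LYP-D3(BJ)/def2-SVP in the gas phase; how far a bond has come is measured by the share made of its change in Wiberg bond order from end to end of the path. The step has a barrier of 22.6 kcal/mol and a reaction energy of -0.1 kcal/mol. At the saddle point C2-S9 measures 2.36 Å (bond order 0.30) and C3-S9 measures 2.37 Å (bond order 0.32). The 408 steps of its class, computed alike, have a median of 54% for how far the two breaking bonds have come at the saddle point, and eight of ten lie between 50% and 58%; here it is 57% on the mean: this step lies at the upper edge of that span, within a point of its end. These steps split at their median reaction energy, +1.1 kcal/mol: the half with the lower reaction energies has its saddle points at a median of 54%, the other half at 55%: within a point of each other: in this class the two halves do not part; this step is of the half with the lower reaction energies. The 87 classes computed alike, cut in three by their median reaction energies: in the most downhill third (-107.9 kcal/mol to -31.5 kcal/mol) the classes' saddle points lie at a median of 27%, in the middle third at 39%, in the third at the uphill end (-9.5 kcal/mol to +39.7 kcal/mol) at 51%; this step's class, at +1.1 kcal/mol, is of the last third; for related steps textbooks know this direction, the more downhill the earlier the saddle point, as the Hammond postulate. A next step of this step's class has 4 points to allow for around the class's median: eight of ten or more of its steps keep within that. With the geometries unchanged, a better level, ωB97M-V/def2-TZVP, gives this step a barrier of 36.0 kcal/mol and a reaction energy of +10.3 kcal/mol. In electronic energy the step is therefore uphill, not downhill. At ωB97M-V/def2-TZVP the median reaction energy for this step's class would be about +14 kcal/mol in place of +1.1 kcal/mol.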